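A forecaster looking at this case has the drawn structures, the bonds that change, the level and the medium, and it has none of the calculated energies or geometries. The step as drawn is `[C:2](=[O:6])([O:1][C:4](C)(C)[CH2:7]C(=O)c1cc2c(OCCC2(C)C)c(C(C)(C)C)c1)C>>C[C:2](=[O:1])[OH:6].O=C([CH:7]=[C:4](C)C)c1cc(c2c(c1)C(C)(CCO2)C)C(C)(C)C`. As drawn, the step is a loss of acetic acid from an acetate.

In the reactant, the acetate oxygen O1 stands on C4, which carries two methyl groups. C7 lies between C4 and the ketone carbon, and it bears H7. The acetate carbon C2 carries O1 and the carbonyl oxygen O6. The ketone carbon stands on a benzene ring that also bears a tert-butyl group and is fused to a six-membered ring containing oxygen. As drawn, O6-H7 forms, and O1-C4 and C7-H7 break. C2-O6 becomes single, while C2-O1 and C4-C7 each rise to a double bond.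

The forecaster pictured an ion-pair-like transition state. It reasoned that O1-C4 would stretch ahead of the other changes. It expected the two methyl groups on C4 to stabilise positive charge there. The forecaster argued that this stabilisation should lower the barrier and should stretch O1-C4 further. It thought that the aroyl group on C7 would make H7 acidic. It also thought that the group's electron withdrawal would slightly destabilise the charge at C4. The forecaster judged that the acidity effect should win modestly. It concluded that the barrier should lie under that of a simple tertiary alkyl acetate. The forecaster reasoned that an acidic H7 and a basic acetate oxygen would leave the proton roughly central in its transfer.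

Energies and geometries come from a neural network potential named OrbMol v2. The potential was fitted to ωB97M-V/def2-TZVPD. Every electronic energy holds a correction from a small network taught on related steps at the potential's target DFT level. For what comes next, barriers start from the starting minimum, as gas-phase electronic energy.

The climb to the transition state comes out as a barrier of 40.0 kcal/mol. The blind forecast of 36.0 kcal/mol for the barrier ended up 4.0 kcal/mol too low. Reactant and products are separated by a 4.3 kcal/mol reaction energy, from one end of the path to the other, with the products still together as one complex. A single initial conformer lies behind the barrier.

Now the geometry, beginning with the carbon-oxygen bond at C4. The calculation gives an O1-C4 separation of 1.46 Å at the start of the path and O1-C4 at 1.87 Å in the transition state. The guess of 2.25 Å for O1-C4 lay 0.38 Å too long. The bond from C7 to its hydrogen shows C7-H7 of length 1.09 Å at the path's start and C7-H7 at 1.42 Å in the transition structure.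

The Wiberg bond orders were computed with GFN2-xTB. The two bonds drawn as breaking carry an O1-C4 bond order of 0.42 in the transition structure and a C7-H7 bond order of 0.33. By this measure, the guess that O1-C4 would run ahead did not hold, as C7-H7 is the more broken of the two. Around the acetate carbon, the saddle point has a C2-O6 bond order of 1.39 and a C2-O1 bond order of 1.49. Between the two carbons of the new double bond stands a C4-C7 bond order of 1.23. The new bond to H7 appears with an O6-H7 bond order of 0.48.

The lengths of this same bond remain. The optimised structures have O6-H7 of length 0.99 Å at the product end of the path and O6-H7 at 1.18 Å at the saddle point. The guess of 1.30 Å for O6-H7 turned out 0.12 Å too long. The electronic energies contain no zero-point energy, and a hydrogen moves in this step. The drawing leaves out a hydrogen bond from the former H7 to a carbonyl oxygen, present at the end.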